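`C/[C:6](=[CH:4]/[CH:3]=[N:5]/c1ccoc1)[O:9][SiH:1](C)C>>C[C:6](/[CH:4]=[CH:3]\[N:5](c1ccoc1)[SiH:1](C)C)=[O:9]`

`CC/[N:5]=[CH:3]/[CH:4]=[C:6](/C)[O:9][SiH:1](C)C>>CC[N:5](/[CH:3]=[CH:4]\[C:6](C)=[O:9])[SiH:1](C)C`

The two reactions shown share their class: either one, taken from left to right as drawn, is a 1,5-shift of a silyl group from oxygen to nitrogen.

Note to self, the one change between the two: the group on N5, a 3-furyl ring in the 3-furyl member and an ethyl chain in the ethyl member. The 3-furyl group is a five-membered ring with one oxygen, bound to N5 through a ring carbon one atom removed from that oxygen. The ethyl group is bound to N5 through its methylene carbon. Left-hand side, both members: an open chain of N5, C3, C4, C6 and O9, with a dimethylsilyl group bound to O9 through Si1 and a methyl group on C6. Right-hand side, both members: Si1 stands on N5, and C6 is a ketone carbon. The bond changes are the same in both: N5-Si1 forms and O9-Si1 breaks. C3-C4 rises to a double bond and C6-O9 rises to a double bond; N5-C3 drops to a single bond and C4-C6 drops to a single bond. The varied group sits directly on N5 on both sides, and N5 is an atom whose bonds change. On the left N5 holds it beside C3; on the right, beside C3 and Si1. O9 lies four bonds from N5 along the chain.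

Structures are not part of the comparison: reactants and products are the gas-phase ones in both media; lower means further towards the negative; at 1.0 kcal/mol or less apart, two reaction energies are too close to call; neither the kind of energy nor the level changes: each number is an electronic reaction energy at B3LYP-D3(BJ)/def2-SVP; a reaction energy is, for both members, the difference between the reactant and the product, each at its lowest located minimum, left-hand side subtracted from right-hand side. Taken in the gas phase, the reaction energy is 0.7 kcal/mol in the 3-furyl member's case and -2.1 kcal/mol in the ethyl member's; the ethyl member's reaction energy is the lower of the two, by 2.8 kcal/mol. The 3-furyl member has a reaction energy of 0.2 kcal/mol in a conductor-like polarizable continuum model of acetonitrile, the ethyl member one of -3.6 kcal/mol, so that the ethyl member lies 3.8 kcal/mol lower. The difference, the ethyl member's reaction energy less the 3-furyl member's, is itself a reaction energy: that of a formal exchange, the ethyl member's reaction run forwards and the 3-furyl member's run backwards. The step from the gas phase to the conductor-like model of acetonitrile changes the reaction energy of the 3-furyl member by -0.5 kcal/mol and that of the ethyl member by -1.5 kcal/mol; the difference reads -2.8 kcal/mol in the gas phase and -3.8 kcal/mol in the conductor-like model of acetonitrile and so changes by 1.0 kcal/mol. Within the class (32 counted pairs from 35 reactions), signs aside, the median is 1.1 kcal/mol for a reaction energy's shift and 0.7 kcal/mol for a difference's change, and 1.5 kcal/mol bounds the change in eight pairs out of ten; for the 20 pairs that can be ranked in the gas phase, the ranking in the conductor-like model of acetonitrile is the same in 17, reversed in none and too close to call in 3; this pair was itself counted. If a further pair from the class is to be judged, the difference in the conductor-like model of acetonitrile can be put equal to the one in the gas phase, a rule that is off by 1.5 kcal/mol or less eight times out of ten; the lower member stays the lower in 17 of 20 pairs that can be ranked; single reaction energies are shifted more, but less than twice as much: 1.1 kcal/mol against 0.7 kcal/mol in the median; the counts compare one setting with the other and give no verdict on the continuum model. The rule, applied to this pair, misses by 1.0 kcal/mol, within the 1.5 kcal/mol allowed; the ethyl member stays the lower member, in the gas phase and in the conductor-like model of acetonitrile.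

How often such an estimate holds was counted on some computed cases of the class; for further cases it may hold less often.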